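`[CH:9]#[N+:6][O-:7].C[N:3]=[CH2:2]`

One group separates the two reactions: the group on C9, a hydrogen in `C#[N+][O-]` and a methyl group in `CC#[N+][O-]`. The partner `C=NC` is the same in both, and nothing else in the drawings differs. The hydrogen member is drawn as `[CH:9]#[N+:6][O-:7].C[N:3]=[CH2:2]>>C[N:3]1[CH:9]=[N:6][O:7][CH2:2]1`, and the methyl member as `C[C:9]#[N+:6][O-:7].C[N:3]=[CH2:2]>>C[C:9]1=[N:6][O:7][CH2:2][N:3]1C`. In each, C9-N3 forms and O7-C2 forms, and a ring of five atoms closes. C9 and O7 belong to one molecule, N3 and C2 to the other. The changed group sits on C9, an atom that gains a bond. O7 stands two bonds away from C9, at the other end of the same molecule.

What does this one change do to the barrier? The setting, unless another is named: electronic energy, ωB97M-V/def2-TZVP//B3LYP-D3(BJ)/def2-SVP, the gas phase, with a barrier measured from the separated molecules. In the calculation, from the hydrogen member to the methyl member the barrier in electronic energy above the separated molecules at ωB97M-V/def2-TZVP//B3LYP-D3(BJ)/def2-SVP in the gas phase goes down by 1.7 kcal/mol, from 13.5 kcal/mol to 11.8 kcal/mol.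

Where does the change show at the transition state, and at which bond? The charges are IAO charges and the bond orders are of Wiberg's kind, in the IAO basis, at B3LYP-D3(BJ)/def2-SVP. How far along the path does each member stand at its saddle point? The transition state is early in both members.

The methyl group stands on C9. The bond to ask about next is C9-N3. How long is it in each member? The hydrogen member has lengths of 2.01 Å for C9-N3 and 2.51 Å for O7-C2 at the transition state of the hydrogen member. The methyl member has lengths of 2.03 Å for C9-N3 and 2.39 Å for O7-C2 at the transition state of the methyl member. Several quantities can now be set side by side, and the two members are about the same in the C9-N3 distance, the charge on O7 and the charge on C2, all at the transition state.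

The bond to ask about next is O7-C2, at the other end of the forming ring. How do the two members compare at this bond? O7-C2 at the transition state of the hydrogen member, 2.51 Å, is longer than that bond at the transition state of the methyl member, 2.39 Å.

Charges come next, on C9 and on N3, the two atoms joined by the new bond. On the carbon side, the charge on C9 at the transition state of the methyl member, 0.08 e, is more positive than that at the transition state of the hydrogen member, -0.10 e. On the nitrogen side, the charge on N3 at the transition state of the methyl member, -0.23 e, is more negative than that at the transition state of the hydrogen member, -0.20 e.

The products are `CN1C=NOC1` and `CC1=NOCN1C`. Where does each step end? The reaction energy in electronic energy between the separate, relaxed molecules of the two sides at ωB97M-V/def2-TZVP//B3LYP-D3(BJ)/def2-SVP in the gas phase for the hydrogen member, -45.0 kcal/mol, and that for the methyl member, -46.0 kcal/mol, are about the same.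

Next to the barriers already given comes a second pair: the barrier in electronic energy above the separated molecules at B3LYP-D3(BJ)/def2-SVP in the gas phase for the hydrogen member, 9.5 kcal/mol, is higher than that for the methyl member, 8.3 kcal/mol.

Which distance at the transition state goes with the barrier in this pair?

In this pair the lower barrier in electronic energy above the separated molecules at ωB97M-V/def2-TZVP//B3LYP-D3(BJ)/def2-SVP in the gas phase goes with the shorter O7-C2 distance at the transition state.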